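`[H]/N=[CH:8]\[CH2:1][CH:3](C)[O:7]C`

Let us start with the bonds, class. One bond has to be made: C8-O7 forms. Two bonds have to go: C1-C8 breaks and C3-O7 breaks. Between them lies C3-C1, which rises to a double bond. Here is the whole change, with labels on the reacting atoms: `[H]/N=[CH:8]\[CH2:1][CH:3](C)[O:7]C>>C[CH:3]=[CH2:1].[H]/N=[CH:8]\[O:7]C`.

Look at the reactant, `[H]/N=[CH:8]\[CH2:1][CH:3](C)[O:7]C`. C8 is the imine carbon, and it carries the methylene carbon C1. C1 is joined to C3, and C3 bears a methyl group and the methoxy oxygen O7. Now look at what comes out. One product is propene, `C[CH:3]=[CH2:1]`, built from C1 and C3. The other is `[H]/N=[CH:8]\[O:7]C`, in which the methoxy oxygen stands on the imine carbon. So the oxygen moves from C3 to C8, and the chain lets go of C8.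

Which atoms take part? C8, C1, C3 and O7, and at the transition state they form a ring of four atoms.

What is open, then? You have three questions to carry along. Where on the path does the transition state lie? How high is it? And do the making of C8-O7 and the breaking of C1-C8 come one after the other?

To follow the path you need two conventions. For the bonds, the charges are IAO charges and the bond orders are of Wiberg's kind, in the IAO basis. For the energies, the level is B3LYP-D3(BJ)/def2-SVP in the gas phase and the energies are given in electronic energy, unless something else is named; a barrier is counted from the minimum at the reactant end of the path.

Now walk from the reactant end toward the products and stop in the middle of the stretch. What do you look at there? Look at the oxygen, held between its old carbon and its new one, and at the link from C1 to C8. In the calculation, 50% into the stretch of the path in which the bonds change, the electronic energy at B3LYP-D3(BJ)/def2-SVP in the gas phase stands at 71.9 kcal/mol above the minimum at the reactant end of the path; C8-O7 is 1.60 Å long (bond order 0.64), C1-C8 is 1.77 Å long (0.64), C3-O7 is 1.96 Å long (0.36).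

Is this stop the top of the path? You can place it exactly: the transition state lies at 50% of the stretch of the path in which the bonds change.

How high is the top, then? The computed path shows a barrier of 71.9 kcal/mol in electronic energy above the minimum at the reactant end of the path at B3LYP-D3(BJ)/def2-SVP in the gas phase. A second energy on the same geometry yields a barrier of 76.3 kcal/mol in electronic energy above the minimum at the reactant end of the path at ωB97M-V/def2-TZVP//B3LYP-D3(BJ)/def2-SVP in the gas phase.

Now the question of sequence. You have one bond being made at C8 and one being given up at C8. As for these two, along the path C8-O7 changes before C1-C8.

Go on to the product end. What is there to look at now? Look at the distances from the propene carbons C1 and C3 to the fragment that holds C8 and O7, and at the bond inside that fragment. Close to the end of the stretch, 97% into the stretch of the path in which the bonds change, the electronic energy at B3LYP-D3(BJ)/def2-SVP in the gas phase stands at 36.4 kcal/mol above the minimum at the reactant end of the path; C8-O7 is 1.38 Å long (bond order 0.97), C1-C8 is 2.37 Å long (0.07), C3-O7 is 2.36 Å long (0.02).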